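Start with what sits where. In the azide `Clc1ccc([N:1]=[N+:5]=[N-:4])cc1` the chlorophenyl ring is bonded to N1, N5 is the central nitrogen and N4 is the terminal one. In the alkyne `CC(=O)OC[C:7]#[C:6]C` the triple bond joins C6 and C7: C6 carries a methyl group and C7 carries an acetoxymethyl group, whose methylene links C7 to the ester oxygen. Each alkyne carbon has a saturated carbon attached, and either end of the azide can meet either end of the alkyne. That gives a fork, with two ways to close the ring.

Path 2 is `Clc1ccc([N:1]=[N+:5]=[N-:4])cc1.CC(=O)OC[C:7]#[C:6]C>>CC(=O)OC[c:7]1[n:1](-c2ccc(Cl)cc2)[n:5][n:4][c:6]1C`. Here N1-C7 and N4-C6 are the new bonds, and the acetoxymethyl group ends up on the ring carbon beside the aryl-bearing nitrogen, in `CC(=O)OCc1c(C)nnn1-c1ccc(Cl)cc1`. Path 1 is `Clc1ccc([N:1]=[N+:5]=[N-:4])cc1.CC(=O)OC[C:7]#[C:6]C>>CC(=O)OC[c:7]1[n:4][n:5][n:1](-c2ccc(Cl)cc2)[c:6]1C`. Here N1-C6 and N4-C7 are the new bonds, and the methyl group stands on the ring carbon beside that nitrogen, in `CC(=O)OCc1nnn(-c2ccc(Cl)cc2)c1C`. Each product has a ring of five atoms, three nitrogens and two carbons. Both paths form two nitrogen-carbon bonds; they differ in which nitrogen meets which carbon.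

The forecaster reasoned that the group on the carbon bonded to N1 would push against the ortho hydrogens of the chlorophenyl ring, and that the ring would have to twist. The forecaster argued that path 1 would put the small methyl group in that spot and leave the acetoxymethyl group next to N4, where it would have room. The forecaster assumed a penalty for path 2, which would carry the acetoxymethyl group beside the aryl ring. A second line of thought should point the same way. The forecaster thought that the acetoxymethyl group would pull mildly on electrons through its oxygen, so C7 would be the slightly more electrophilic end; that ranking is probably mistaken, as such a pull tends to make the far carbon, C6, the more electrophilic one. The forecaster reasoned that N1 would prefer the supposedly more electron-rich carbon C6, and that N4 would prefer the supposedly more electron-poor carbon C7, but this mistakes the polarity of the azide, in which N1 is the nucleophilic end and N4 the electrophilic one. The forecaster expected that path 1 would have the lower barrier.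

What follows is electronic energy at ωB97M-V/def2-TZVP on geometries from B3LYP-D3(BJ)/def2-SVP in the gas phase, with each barrier counted from the separated molecules, wherever nothing else is named. As to the two barriers in the calculation, the blind forecast that path 1 would have the lower barrier does not hold: the barrier in electronic energy above the separated molecules at ωB97M-V/def2-TZVP//B3LYP-D3(BJ)/def2-SVP in the gas phase on path 2, 18.8 kcal/mol, and that on path 1, 18.8 kcal/mol, are about the same.

Now the structures at the saddle points. Bond orders are Wiberg bond orders in the IAO basis, at B3LYP-D3(BJ)/def2-SVP. Follow path 2 to its transition state and look at N1-C7 and N4-C6. N1-C7 has covered 20% of the way to its product bond order at the transition state of path 2, and N4-C6 has covered 24% of the way to its product bond order. At the transition state of path 2, N4-C6 and N1-C7 are about equally far along.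

The same question goes to path 1, with N1-C6 and N4-C7. At that transition state the reacting atoms form a ring of five atoms. N1-C6 has covered 19% of the way to its product bond order at the transition state of path 1, and N4-C7 has covered 24% of the way to its product bond order. At the transition state of path 1, N4-C7 and N1-C6 are about equally far along.

Next question: how wide is the gap between the two barriers? The barrier in electronic energy above the separated molecules at ωB97M-V/def2-TZVP//B3LYP-D3(BJ)/def2-SVP in the gas phase of path 1 and that of path 2 lie 0.0 kcal/mol apart, which counts as about the same. Path 2 and path 1 lie too close to name a winner.

How do the two transition states compare as wholes? The two paths are about the same in the mean share of their change in bond order that the two forming bonds have made and the synchronicity, all at the transition state. As for their place along the path, the transition state is early in both paths.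

Now the product end of the fork, with the two ring isomers drawn above. There, the reaction energy in electronic energy between the separate, relaxed molecules of the two sides at ωB97M-V/def2-TZVP//B3LYP-D3(BJ)/def2-SVP in the gas phase on path 1, -74.2 kcal/mol, is lower than that on path 2, -72.8 kcal/mol. A second pair of barriers stands beside these: the barrier in electronic energy above the separated molecules at B3LYP-D3(BJ)/def2-SVP in the gas phase on path 1, 13.2 kcal/mol, is higher than that on path 2, 12.1 kcal/mol.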